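What sits on the reacting atoms? The four-membered ring of `CO[C@H:7]1[C:8](=O)[CH:4]=[C:1]1c1cc(F)cc(F)c1` holds four carbons. C7 bears a methoxy group and a hydrogen, C8 is the carbonyl carbon, C4 bears a hydrogen, and C1 bears the difluorophenyl group. The reaction as drawn is `CO[C@H:7]1[C:8](=O)[CH:4]=[C:1]1c1cc(F)cc(F)c1>>CO/[CH:7]=[C:1](\c1cc(F)cc(F)c1)[CH:4]=[C:8]=O`. The step drawn here, read from left to right, is an electrocyclic ring opening of a cyclobutenone to a vinylketene. What must change? C8-C7 breaks, C8-C4 rises to a double bond, C1-C7 rises to a double bond, and C4-C1 drops to a single bond.

What could be expected from these structures alone? The forecaster reasoned that the methoxy group on C7 would rotate outward as the ring opens. It expected this motion to give a barrier beneath that of an unsubstituted cyclobutenone. The difluorophenyl group was expected to have its main effect on the product. For the energy of the whole step, the forecaster reasoned that opening the ring should release energy. The ketene in the product was expected to largely cancel that gain. Conjugation from the methoxy group through to the ketene should help the product a little. The forecaster concluded that the opening should be slightly uphill.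

Before any of this can be tested, the count needs a convention. Energies are given in electronic energy at ωB97M-V/def2-TZVP//B3LYP-D3(BJ)/def2-SVP in the gas phase, unless something else is named, and a barrier is counted from the reactant at its lowest located minimum. How high, then, is the saddle point? The calculation gives a 25.3 kcal/mol barrier in electronic energy above the reactant at its lowest located minimum at ωB97M-V/def2-TZVP//B3LYP-D3(BJ)/def2-SVP in the gas phase. The blind forecast of 26.0 kcal/mol for the barrier in electronic energy above the reactant at its lowest located minimum at ωB97M-V/def2-TZVP//B3LYP-D3(BJ)/def2-SVP in the gas phase came out 0.7 kcal/mol too high, which counts as a hit.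

Does the number depend on where the count begins? The minimum at the reactant end of the path is a starting point of its own. Starting there yields a 25.3 kcal/mol barrier in electronic energy above the minimum at the reactant end of the path at ωB97M-V/def2-TZVP//B3LYP-D3(BJ)/def2-SVP in the gas phase.

What happens when the geometries stay and the method of the energy changes? With the saddle point and the minima on both sides kept as optimised at B3LYP-D3(BJ)/def2-SVP, the barrier in electronic energy above the reactant at its lowest located minimum in the gas phase comes to 21.6 kcal/mol at B3LYP-D3(BJ)/def2-SVP, 20.4 kcal/mol at B3LYP-D3(BJ)/def2-TZVP, 22.8 kcal/mol at PBE0-D3(BJ)/def2-TZVP and 25.3 kcal/mol at ωB97M-V/def2-TZVP. Which way does each step go from the level that supplied the geometries? Set against B3LYP-D3(BJ)/def2-SVP, B3LYP-D3(BJ)/def2-TZVP//B3LYP-D3(BJ)/def2-SVP lowers the barrier, counted from the reactant at its lowest located minimum, by 1.2 kcal/mol, both in electronic energy in the gas phase. The other comparison brings in a different functional. Set against B3LYP-D3(BJ)/def2-SVP, PBE0-D3(BJ)/def2-TZVP//B3LYP-D3(BJ)/def2-SVP raises the barrier, counted from the reactant at its lowest located minimum, by 1.2 kcal/mol, both in electronic energy in the gas phase.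

Where does the step lead? The step ends with a reaction energy of 0.2 kcal/mol in electronic energy between the minima at the two ends of the path at ωB97M-V/def2-TZVP//B3LYP-D3(BJ)/def2-SVP in the gas phase. Beside it stands a reaction energy of -2.0 kcal/mol in electronic energy between the minima at the two ends of the path at B3LYP-D3(BJ)/def2-SVP in the gas phase. A third count comes to a reaction energy of 0.2 kcal/mol in electronic energy between the separate, relaxed molecules of the two sides at ωB97M-V/def2-TZVP//B3LYP-D3(BJ)/def2-SVP in the gas phase. The blind forecast of 4.0 kcal/mol for the reaction energy in electronic energy between the separate, relaxed molecules of the two sides at ωB97M-V/def2-TZVP//B3LYP-D3(BJ)/def2-SVP in the gas phase came out 3.8 kcal/mol too high.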